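What a forecaster can see here is the drawn reaction: `[C@H]1([C@@H](O)[C@H:2]([C@H:3](n2c3ncnc(c3nc2)N)O1)[O:7][C:5](C)=[O:4])COC(C)=O>>C(OC(C)=O)[C@@H]1[C@H]([CH:2]=[C:3](n2c3c(nc2)c(ncn3)N)O1)O.[C:5](=[O:7])([OH:4])C`. Energies and distances lie outside its view. In kind, the step is a loss of acetic acid from an acetate.

The reactant has a five-membered ring of one oxygen and four carbons. C3 carries the ring oxygen, a purine nitrogen and H3, and its neighbour C2 carries the acetate oxygen O7. A hydroxyl group stands on the next ring carbon, and a second acetate stands on the side chain. In the acetate on C2, O7 joins C5 by a single bond and O4 is the carbonyl oxygen. On going to the products, O4-H3 forms, while C2-O7 and C3-H3 break. C3-C2 becomes a double bond within the ring. C5-O4 drops to a single bond, and O7-C5 becomes a double bond.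

The forecaster pictured O4 pulling H3 from C3 as C2-O7 broke in one cyclic step. It reasoned that the electron-withdrawing neighbours of C2 would disfavour positive charge at that carbon, which should raise the barrier. The forecaster expected H3 to be unusually acidic, and it reasoned that donation from the ring oxygen and the nitrogen would stabilise the developing alkene. The forecaster judged that these effects would roughly cancel and leave a slight net lowering of the barrier. It reasoned that weak cation build-up and a more acidic hydrogen should make the step less ionic. It expected C2-O7 to be stretched and O4-H3 to be fairly short at the transition state, with the proton transfer fairly advanced.

Behind the geometries and energies stands a neural network potential, OrbMol v2. The potential was trained to match ωB97M-V/def2-TZVPD. The electronic energies were corrected by a small network trained on like steps at the potential's target DFT level. Gas-phase electronic energy is meant, counted from the path's first minimum. For the height of the step, the calculation shows a barrier of 54.5 kcal/mol. The blind guess of 46.0 kcal/mol for the barrier lies 8.5 kcal/mol under the calculated value. Its energy balance is a 0.5 kcal/mol reaction energy from the first minimum to the last, with the products still together as one complex. The barrier belongs to one initial conformer.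

GFN2-xTB supplied the bond orders, of Wiberg's kind. At the acetate carbon the computation yields C5-O4 with a bond order of 1.42 in the transition structure and O7-C5 with a bond order of 1.44. The ring carbons show C3-C2 with a bond order of 1.30. H3 lies between two bonds, C3-H3 with a bond order of 0.43 and O4-H3 with a bond order of 0.39, and the leaving oxygen has C2-O7 with a bond order of 0.33.

The carbon-hydrogen bond that breaks appears with a C3-H3 distance of 1.09 Å at the reactant end of the path and C3-H3 at 1.32 Å at the saddle. The new bond of the acid appears with O4-H3 of length 0.98 Å at the product end and O4-H3 at 1.29 Å at the transition state. The guess of 1.23 Å for O4-H3 is 0.06 Å shorter than the calculated value. The bond to the leaving oxygen appears with a C2-O7 distance of 1.42 Å at the start of the path and C2-O7 at 1.99 Å at the transition state. The guess of 2.05 Å for C2-O7 is 0.06 Å longer than the calculated value. Electronic energies include no zero-point energy, and a hydrogen moves in this step. Not drawn is a hydrogen bond at the saddle point and at the end, from a hydroxyl hydrogen to O7. Not drawn is a hydrogen bond at the transition state and at the end, from H3 to a bridging oxygen.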